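What has to be known, ahead of any claim? The drawing comes to this: `CO[c:3]1[cH:8][cH:4]o[cH:7]1.CC(=O)OC[CH:2]=[O:9]>>CO[C:3]1=[CH:8][C@H:4]2O[C@@H:7]1[O:9][C@@H:2]2COC(C)=O`. On the ring of `CO[c:3]1[cH:8][cH:4]o[cH:7]1`, C4 and C7 are the two carbons bonded to the ring oxygen, and each of them carries a hydrogen. The methoxy group stands on C3, a direct neighbour of C7, while C8 lies between C3 and C4. In `CC(=O)OC[CH:2]=[O:9]`, the aldehyde carbon C2 carries the acetoxymethyl group, and O9 is its oxygen. Two bonds form, C4-C2 and C7-O9. C2-O9 drops to a single bond, and C8-C3 rises to a double bond.

As drawn, from left to right, this step is a hetero-Diels-Alder reaction of a diene with a heterodienophile.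

At the saddle point the reacting atoms form a ring of six atoms, and its shape is exo. Where do these structures come from? The saddle point and the minima on both sides were optimised at B3LYP-D3(BJ)/def2-SVP, and every other level here is a single point on those geometries. Two questions remain open. How high is the barrier at each level, and what reaction energy does each level give?

Unless something else is named, an energy here is an electronic energy at B3LYP-D3(BJ)/def2-SVP in the gas phase and a barrier is counted from the separated molecules. For the level of the geometries, the calculation arrives at a 20.5 kcal/mol barrier in electronic energy above the separated molecules at B3LYP-D3(BJ)/def2-SVP in the gas phase. Between the two sides of the step stands a -1.3 kcal/mol reaction energy in electronic energy between the separate, relaxed molecules of the two sides at B3LYP-D3(BJ)/def2-SVP in the gas phase.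

Can that barrier be taken without asking for its level? The next name to test is B3LYP/6-31G(d). Here the step carries a 25.2 kcal/mol barrier in electronic energy above the separated molecules at B3LYP/6-31G(d)//B3LYP-D3(BJ)/def2-SVP in the gas phase. With B3LYP-D3(BJ)/def2-SVP as the reference, B3LYP/6-31G(d)//B3LYP-D3(BJ)/def2-SVP gives a barrier, counted from the separated molecules, that is 4.7 kcal/mol higher, in electronic energy in the gas phase. For the two sides, the computed value is a 1.4 kcal/mol reaction energy in electronic energy between the separate, relaxed molecules of the two sides at B3LYP/6-31G(d)//B3LYP-D3(BJ)/def2-SVP in the gas phase.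

And what of a different name again, M06-2X/def2-TZVP? The saddle point now stands at a 24.7 kcal/mol barrier in electronic energy above the separated molecules at M06-2X/def2-TZVP//B3LYP-D3(BJ)/def2-SVP in the gas phase. With B3LYP-D3(BJ)/def2-SVP as the reference, M06-2X/def2-TZVP//B3LYP-D3(BJ)/def2-SVP gives a barrier, counted from the separated molecules, that is 4.2 kcal/mol higher, in electronic energy in the gas phase. The two sides of the step are then separated by a -4.3 kcal/mol reaction energy in electronic energy between the separate, relaxed molecules of the two sides at M06-2X/def2-TZVP//B3LYP-D3(BJ)/def2-SVP in the gas phase.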